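The forecaster reasoned from `C(C(C)(C)NC(C(C)(C)C)=O)C(=O)Nc1c[n:7]cc(C(O)=O)c1N.[Br:2][CH2:1]c1ccc(cc1)F>>Fc1ccc(cc1)[CH2:1][n+:7]1cc(NC(=O)CC(C)(NC(=O)C(C)(C)C)C)c(N)c(c1)C(O)=O.[Br-:2]` that two neutral partners would become a cation and an anion, and that nothing but the partners themselves would stabilise that separation of charge. The step is a substitution of halide by the ring nitrogen of a pyridine-type ring.

What does the ring around N7 contribute? The forecaster reasoned that the amino group para to N7 would make that nitrogen much more nucleophilic and would stabilise the developing ring charge. It thought that the acid and the amide-bearing position meta to N7 would withdraw only modestly. The forecaster argued that the benzylic carbon should help too, since its ring would conjugate with that carbon at the saddle point. It judged bromide a good leaving group, but it also reasoned that contacts between the partners would recover part of the barrier. The forecaster concluded that these features should put the barrier below that of a plain pyridine with a simple alkyl bromide.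

And the shape of the transition state? The forecaster reasoned that the need to separate charge would push the departure of bromide toward the product side. It thought that the benzylic centre would tolerate a forming bond that stays well longer than in the product. The forecaster argued that the nucleophile and the benzylic carbon would favour this slightly earlier approach of nitrogen.

Those are arguments, and each of them needs a number. A neural network potential named OrbMol v2 yielded both geometries and energies. The zero is the two partners' complex, in gas-phase electronic energy, unless said otherwise.

How high is the climb? The calculation arrives at a 31.3 kcal/mol barrier. The blind guess of 21.0 kcal/mol for the barrier lies 10.3 kcal/mol under the calculated value. The barrier comes from one initial conformer.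

What holds the reacting carbon at the saddle point? Bond orders (Wiberg) and charges are those of GFN2-xTB. The structure there has N7-C1 with a bond order of 0.39 at the saddle point, beside C1-Br2 with a bond order of 0.42.

Bond orders alone give no distances, so the lengths come next. How far does the breaking bond stretch? The reactant has C1-Br2 of length 1.96 Å at the reactant end of the path, and the optimised saddle point has C1-Br2 measuring 2.59 Å at the saddle point. The forecast of 2.52 Å for C1-Br2 is 0.07 Å shorter than the calculated value.

The forming bond needs its own two pictures. The product shows N7-C1 of length 1.49 Å at the end of the path, and the saddle point shows an N7-C1 length of 1.91 Å at the saddle. The guess of 2.08 Å for N7-C1 is 0.17 Å longer than the calculated value. The potential aims to copy ωB97M-V in def2-TZVPD.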